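In `CC(C)[N+:3]([BH3-:1])=[CH2:4]>>CC(C)[N:3]([BH2:1])[CH3:4]`, the nitrogen N3 carries an isopropyl group, the boron B1 with its three hydrogens, and the methylene carbon C4, which is joined to N3 by a double bond. As drawn, N3 bears the formal plus charge and B1 the formal minus charge. The reacting hydrogen is H1, which starts on B1 and ends on C4. Thus B1-H1 breaks, the new H1-C4 bond forms, and C4-N3 drops to a single bond. On the right, N3 and B1 are drawn neutral, and C4 has become a methyl group. The step drawn here, read from left to right, is a hydride shift from boron to carbon in the Lewis adduct of a borane and an imine. The step starts from the Lewis adduct of the borane and the imine, and the B-N bond stays; the saddle point and the path are computed here for that adduct alone, in the gas phase.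

The saddle point and the minima on both sides were optimised at B3LYP-D3(BJ)/def2-SVP in the gas phase. Every other level discussed here is a single point on those structures. How high is the barrier of this step at the level of the geometry, what do the other levels give for the same structures, and how far does each value stand from the first? Unless something else is named, an energy here is an electronic energy at B3LYP-D3(BJ)/def2-SVP in the gas phase and a barrier is counted from the reactant at its lowest located minimum.

For this step, the calculation arrives at a 30.0 kcal/mol barrier at B3LYP-D3(BJ)/def2-SVP in the gas phase, in electronic energy, above the reactant at its lowest located minimum. The first single point carries a 29.5 kcal/mol barrier at B3LYP/6-31G(d)//B3LYP-D3(BJ)/def2-SVP in the gas phase, in electronic energy, above the reactant at its lowest located minimum. Next stands a 28.3 kcal/mol barrier at M06-2X/6-311+G(d,p)//B3LYP-D3(BJ)/def2-SVP in the gas phase, in electronic energy, above the reactant at its lowest located minimum. The three remaining single points share one functional and differ in basis set. One of them comes to a 29.2 kcal/mol barrier at ωB97X-D/def2-SVP//B3LYP-D3(BJ)/def2-SVP in the gas phase, in electronic energy, above the reactant at its lowest located minimum. The second comes to a 28.9 kcal/mol barrier at ωB97X-D/def2-TZVP//B3LYP-D3(BJ)/def2-SVP in the gas phase, in electronic energy, above the reactant at its lowest located minimum. The third comes to a 28.7 kcal/mol barrier at ωB97X-D/6-311+G(d,p)//B3LYP-D3(BJ)/def2-SVP in the gas phase, in electronic energy, above the reactant at its lowest located minimum.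

What separates the two ends of the step? For the passage from the adduct to `BN(C)C(C)C`, the calculation arrives at a -29.3 kcal/mol reaction energy at B3LYP-D3(BJ)/def2-SVP in the gas phase, in electronic energy, between the reactant and the product, each at its lowest located minimum, and then at a -29.1 kcal/mol reaction energy at B3LYP/6-31G(d)//B3LYP-D3(BJ)/def2-SVP in the gas phase, in electronic energy, between the reactant and the product, each at its lowest located minimum. The next pair of single points carries a -30.9 kcal/mol reaction energy at M06-2X/6-311+G(d,p)//B3LYP-D3(BJ)/def2-SVP in the gas phase, in electronic energy, between the reactant and the product, each at its lowest located minimum and a -31.6 kcal/mol reaction energy at ωB97X-D/def2-SVP//B3LYP-D3(BJ)/def2-SVP in the gas phase, in electronic energy, between the reactant and the product, each at its lowest located minimum. The last pair carries a -30.0 kcal/mol reaction energy at ωB97X-D/def2-TZVP//B3LYP-D3(BJ)/def2-SVP in the gas phase, in electronic energy, between the reactant and the product, each at its lowest located minimum and a -30.9 kcal/mol reaction energy at ωB97X-D/6-311+G(d,p)//B3LYP-D3(BJ)/def2-SVP in the gas phase, in electronic energy, between the reactant and the product, each at its lowest located minimum.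

Now the barriers again, each set against the value at the level of the geometry. For the first single point, from B3LYP-D3(BJ)/def2-SVP to B3LYP/6-31G(d)//B3LYP-D3(BJ)/def2-SVP the barrier, counted from the reactant at its lowest located minimum, moves by 0.5 kcal/mol: the two values count as about the same; both barriers are in electronic energy in the gas phase. For the next, from B3LYP-D3(BJ)/def2-SVP to M06-2X/6-311+G(d,p)//B3LYP-D3(BJ)/def2-SVP the barrier, counted from the reactant at its lowest located minimum, falls by 1.7 kcal/mol; both barriers are in electronic energy in the gas phase. In the opening case among the three that share one functional, from B3LYP-D3(BJ)/def2-SVP to ωB97X-D/def2-SVP//B3LYP-D3(BJ)/def2-SVP the barrier, counted from the reactant at its lowest located minimum, moves by 0.8 kcal/mol: the two values count as about the same; both barriers are in electronic energy in the gas phase. In the second case, from B3LYP-D3(BJ)/def2-SVP to ωB97X-D/def2-TZVP//B3LYP-D3(BJ)/def2-SVP the barrier, counted from the reactant at its lowest located minimum, falls by 1.1 kcal/mol; both barriers are in electronic energy in the gas phase. In the third, from B3LYP-D3(BJ)/def2-SVP to ωB97X-D/6-311+G(d,p)//B3LYP-D3(BJ)/def2-SVP the barrier, counted from the reactant at its lowest located minimum, falls by 1.3 kcal/mol; both barriers are in electronic energy in the gas phase.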